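Look at the six-membered ring of `[N-:1]=[N+:9]=[N:4][c:5]1[n:2]cccc1C(=O)C(F)(F)F` and find its one ring nitrogen, N2. Now go to the carbon beside it, C5. What stands on C5? An azide chain, running N4, N9, N1, with a formal plus charge on N9 and a formal minus charge on N1 at the free end. What stands next door? The other ring neighbour of C5 carries a carbonyl group, and that carbonyl bears a trifluoromethyl group. N2 itself has no substituent at all. So the free end of the chain and the bare ring nitrogen are joined through C5, N4 and N9.

Here is the step as drawn: `O=C(c1ccc[n:2][c:5]1[N:4]=[N+:9]=[N-:1])C(F)(F)F>>O=C(c1ccc[n:2]2[n:1][n:9][n:4][c:5]12)C(F)(F)F`.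

As drawn, from left to right, this step is an azide-tetrazole ring closure.

N2-N1 is the new bond. In the product as drawn, a five-membered ring is fused to the six-membered ring, no formal charges remain, and the trifluoromethyl carbonyl group stands where it stood.

The calculation located the saddle point and the minima on both sides at B3LYP-D3(BJ)/def2-SVP, in gas phase. Both M06-2X/6-311+G(d,p) and ωB97X-D/def2-TZVP are single points on those geometries. So you have two questions. How high is the saddle point at each level? And which side of the step lies lower in energy at each level?

One convention for everything that comes: barriers are counted from the reactant at its lowest located minimum; unless something else is named they are given in electronic energy, in the gas phase, at B3LYP-D3(BJ)/def2-SVP.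

Begin at the geometry's own level, where the step costs a 20.7 kcal/mol barrier in electronic energy above the reactant at its lowest located minimum at B3LYP-D3(BJ)/def2-SVP in the gas phase. What about M06-2X/6-311+G(d,p)? There you get a 23.1 kcal/mol barrier in electronic energy above the reactant at its lowest located minimum at M06-2X/6-311+G(d,p)//B3LYP-D3(BJ)/def2-SVP in the gas phase. And ωB97X-D/def2-TZVP? The calculation arrives at a 22.1 kcal/mol barrier in electronic energy above the reactant at its lowest located minimum at ωB97X-D/def2-TZVP//B3LYP-D3(BJ)/def2-SVP in the gas phase.

Now turn to the two ends of the step. The geometry's own level gives a 1.6 kcal/mol reaction energy in electronic energy between the separate, relaxed molecules of the two sides at B3LYP-D3(BJ)/def2-SVP in the gas phase. The next level has a -1.4 kcal/mol reaction energy in electronic energy between the separate, relaxed molecules of the two sides at M06-2X/6-311+G(d,p)//B3LYP-D3(BJ)/def2-SVP in the gas phase. The last one comes to a -2.5 kcal/mol reaction energy in electronic energy between the separate, relaxed molecules of the two sides at ωB97X-D/def2-TZVP//B3LYP-D3(BJ)/def2-SVP in the gas phase.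

What is the difference at the saddle point, level by level? Take the two single points in the order you met them.

Set against B3LYP-D3(BJ)/def2-SVP, M06-2X/6-311+G(d,p)//B3LYP-D3(BJ)/def2-SVP raises the barrier, counted from the reactant at its lowest located minimum, by 2.3 kcal/mol, both in electronic energy in the gas phase.

Set against B3LYP-D3(BJ)/def2-SVP, ωB97X-D/def2-TZVP//B3LYP-D3(BJ)/def2-SVP raises the barrier, counted from the reactant at its lowest located minimum, by 1.4 kcal/mol, both in electronic energy in the gas phase.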